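`O=c1o[cH:1][c:2](C(F)(F)F)[cH:3][cH:4]1.FC(F)[C:9]#[CH:5]>>O=C1O[C@H:1]2[C:2](C(F)(F)F)=[CH:3][C@@H:4]1[C:9](C(F)F)=[CH:5]2`

`O=c1o[cH:1][c:2](-c2ccccc2)[cH:3][cH:4]1.FC(F)[C:9]#[CH:5]>>O=C1O[C@@H:1]2[C:2](c3ccccc3)=[CH:3][C@H:4]1[C:9](C(F)F)=[CH:5]2`

Taken from left to right as drawn, the one reaction is a Diels-Alder reaction of a 2-pyrone with an alkyne and so is the other.

The single change between the two reactions is the group on C2: the trifluoromethyl member has a trifluoromethyl group there, the phenyl member a phenyl group. On the left-hand side of each reaction stand two molecules. One is the pyrone, a six-membered ring of the ring oxygen, the carbonyl carbon, C1, C2, C3 and C4, with the ring oxygen bonded to C1 and the carbonyl carbon bonded to C4. The other is the alkyne, with a hydrogen on C5 and a difluoromethyl group on C9. On the right-hand side of each reaction stands one bicyclic molecule. Two bonds form, C4-C9 and C1-C5, and they close a new six-membered ring of C1, C2, C3, C4, C9 and C5. No link between two atoms is gone, yet bonds change their order as drawn: C2-C1 drops to a single bond, C4-C3 drops to a single bond, C3-C2 rises to a double bond, and C9-C5 drops from a triple to a double bond. C1 and C4 are now bridgeheads, joined by three bridges: C2 and C3; C5 and C9; the ring oxygen and the carbonyl carbon. On the left-hand side the changed group stands on C2, an atom whose bonds to C1 and C3 change their order, and next to C1, one end of the new C1-C5 bond. On the right-hand side it stands on C2 again, now doubly bonded to C3 and next to the bridgehead C1. C4, one end of the new C4-C9 bond, lies two bonds from C2 on each side.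

The four numbers rest on the structures optimised in the gas phase; right-hand side less left-hand side, taken between the separate, relaxed molecules of the two sides: that is either member's reaction energy; only the medium changes; the reaction energies stay electronic and at B3LYP-D3(BJ)/def2-SVP; reaction energies are ranked with their signs, the more negative being the lower, and not ranked at 1.0 kcal/mol or less apart.

Taken in the gas phase, the reaction energy is -43.6 kcal/mol in the trifluoromethyl member's case and -44.8 kcal/mol in the phenyl member's; the difference comes to 1.2 kcal/mol, and the lower value belongs to the phenyl member.

The trifluoromethyl member's reaction energy in a conductor-like polarizable continuum model of acetonitrile amounts to -42.9 kcal/mol, the phenyl member's to -43.1 kcal/mol; the two differ by 0.2 kcal/mol: too close to call.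

The phenyl member's reaction energy less the trifluoromethyl member's equals the energy of an exchange on paper, in which the phenyl member's reaction runs forwards and the trifluoromethyl member's backwards.

As the medium changes, the trifluoromethyl member's reaction energy shifts by +0.7 kcal/mol, the phenyl member's by +1.7 kcal/mol; with its sign, the difference is -1.2 kcal/mol before and -0.2 kcal/mol after the change, 1.0 kcal/mol apart.

For this class the count runs over 533 pairs, which draw on 315 reactions: the median shift of a reaction energy is 2.0 kcal/mol in size, the median change of a difference 0.5 kcal/mol; eight in ten differences change by 0.9 kcal/mol or less; a lower member is named in the gas phase in 414 pairs; in the conductor-like model of acetonitrile that member stays lower in 383, gives way in none, and the call is too close in 31; that count includes this pair.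

For one more pair from the class, estimate the difference in the conductor-like model of acetonitrile by the one in the gas phase; eight times out of ten the two lie within 0.9 kcal/mol; the ranking is kept in 383 of 414 ranked pairs; one reaction energy alone shifts by 2.0 kcal/mol in the median, at least double the 0.5 kcal/mol of a difference; the accuracy of the continuum model is not what these counts test.

For this pair the rule is off by 1.0 kcal/mol, a miss outside the 0.9 kcal/mol that covers eight pairs in ten; in the gas phase the lower reaction energy belongs to the phenyl member; in the conductor-like model of acetonitrile the call is too close.

How often such an estimate holds was counted on some computed cases of the class; for further cases it may hold less often.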